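Start with what sits around the reacting carbons in `[H]/N=[CH:6]/[C:3](=C)[C:1]#[C:4][NH2:9]`. C3 is the centre of a small branched chain: it is doubly bonded to a terminal methylene carbon, it carries the imine carbon C6, and it is joined to C1. C1 is one end of an alkyne, and the other end, C4, bears the amino nitrogen N9. In the product, `[H]/N=[CH:6]/[C:1]([C-:4]=[NH2+:9])=[C:3]=C`, the imine carbon has moved to the neighbouring atom. C6-C1 forms and C3-C6 breaks. As drawn, C3 becomes the middle carbon of an allene, the C1-C4 triple bond drops to a single bond, C4-N9 rises to a double bond, and C4 is written with a negative charge next to a positively charged N9. The three atoms C6, C3 and C1 make up the ring of the transition state.

What would one say from the drawings alone? The forecaster pictured a bridged arrangement in which C6 would be bonded partly to C3 and partly to C1. It reasoned that such a small bridged saddle point should be costly. The forecaster judged the imine carbon a poor migrating group and thought that the vinyl part on C3 would give it scant help, so a high barrier was expected. The forecaster assumed that the product should lie well above the reactant, so the transition state was expected to look like the product and to come late. The old bond was expected to stretch before the new one was made, so C3-C6 should change before C6-C1. With one bridged saddle point and no resting place on the way, the forecaster expected the path to run in one stage.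

Now along the computed path. Two conventions come in here: what follows is electronic energy at B3LYP-D3(BJ)/def2-SVP in the gas phase wherever nothing else is named, with each barrier counted from the minimum at the reactant end of the path, and the bond orders are of Wiberg's kind, in the IAO basis.

On the reactant side, the thing to look at is the distance from C6 to its new partner and the state of its old bond. 24% into the stretch of the path in which the bonds change, the electronic energy at B3LYP-D3(BJ)/def2-SVP in the gas phase stands at 40.2 kcal/mol above the minimum at the reactant end of the path; C6-C1 is 1.99 Å long (bond order 0.18), C3-C6 is 1.52 Å long (0.92).

The top of the path comes next. Where on the stretch does it lie? The calculation says that the transition state lies at 49% of the stretch of the path in which the bonds change. The height of that point is a barrier in electronic energy above the minimum at the reactant end of the path at B3LYP-D3(BJ)/def2-SVP in the gas phase that comes to 58.4 kcal/mol. A second functional on the same geometries yields a barrier in electronic energy above the minimum at the reactant end of the path at ωB97M-V/def2-TZVP//B3LYP-D3(BJ)/def2-SVP in the gas phase that comes to 62.7 kcal/mol. On the height, the blind forecast of 50.0 kcal/mol for the barrier in electronic energy above the minimum at the reactant end of the path at B3LYP-D3(BJ)/def2-SVP in the gas phase was 8.4 kcal/mol too low. As for the place of the saddle point, the blind forecast that the transition state would be late does not hold: judged by how far the bond changes have come, the transition state is central.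

What do the two bonds of C6 look like at the top? In the optimised saddle point, at the transition state, C6-C1 is further along than C3-C6. Regarding the sequence over the whole path: the blind forecast that C3-C6 would change before C6-C1 along the path has the numbers leaning against it: they put C6-C1 ahead, though not by enough on every measure for a firm call.

Beyond the top, look again at the same two distances, now on the product side. 75% into the stretch of the path in which the bonds change, the electronic energy at B3LYP-D3(BJ)/def2-SVP in the gas phase stands at 40.9 kcal/mol above the minimum at the reactant end of the path; C6-C1 is 1.50 Å long (bond order 0.95), C3-C6 is 2.13 Å long (0.10).

That leaves the overall shape of the path. The blind forecast that the path would run in one stage holds: the path has a single stage.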